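Start with the frontier orbitals of the two partners in `Br[C:6]([CH:7]=[CH2:8])=[CH2:1].C[C:4](C1CC1)=[S:2]>>C[C@@:4]1(C2CC2)[CH2:8][CH:7]=[C:6](Br)[CH2:1][S:2]1`. Partner A is `[CH2:8]=[CH:7][C:6](=[CH2:1])Br`, which bears C1, C6, C7 and C8, and partner B is `C[C:4](=[S:2])C1CC1`, which bears S2 and C4. Convention for these notes: unless something else is named, barriers are counted from the separated molecules and given in electronic energy, in the gas phase, at ωB97M-V/def2-TZVP//B3LYP-D3(BJ)/def2-SVP. Partner A has the HOMO of partner A at -6.8 eV at B3LYP-D3(BJ)/def2-SVP and the LUMO of partner A at -1.3 eV at B3LYP-D3(BJ)/def2-SVP. Partner B has the HOMO of partner B at -5.8 eV at B3LYP-D3(BJ)/def2-SVP and the LUMO of partner B at -1.8 eV at B3LYP-D3(BJ)/def2-SVP. Which pairing of a filled orbital with an empty one lies closer in energy? The gap from the HOMO of partner A to the LUMO of partner B at B3LYP-D3(BJ)/def2-SVP, 5.0 eV, is larger than the gap from the HOMO of partner B to the LUMO of partner A at B3LYP-D3(BJ)/def2-SVP, 4.5 eV.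

As drawn, from left to right, this step is a hetero-Diels-Alder reaction of a diene with a thiocarbonyl compound.

Now the drawing, atom by atom. C1 and C8 are the two methylene ends of the carbon chain, and C6, next to C1, carries the bromine. C7 carries one hydrogen and links C6 to C8. On the other side, C4 carries a methyl group and a cyclopropyl ring and is double-bonded to S2. Two bonds form, C8-C4 and C1-S2, and these close a six-membered ring made of S2, C4, C8, C7, C6 and C1. In the product, C4-S2 drops to a single bond, and so do C8-C7 and C6-C1, while C7-C6 rises to a double bond. C4 ends up with four different neighbours. Bromine stays on the ring, on the new double bond.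

Open questions: how long are the new bonds at the saddle point, does one of them run ahead of the other, and where does the saddle point lie between the two ends?

The transition state is exo, and its reacting atoms form a ring of six atoms. The optimised structure has 2.27 Å for C8-C4 and 2.49 Å for C1-S2 at the transition state. For comparison, the product end carries a C8-C4 distance of 1.55 Å at the product end of the path and a C1-S2 distance of 1.84 Å.

Next come bond orders, and by bond order is meant the Wiberg bond order in the IAO basis, by charge the IAO charge, at B3LYP-D3(BJ)/def2-SVP. How far has each new bond come? C8-C4 has covered 35% of the way to its product bond order at the transition state, and C1-S2 has covered 36% of the way to its product bond order. C1-S2 and C8-C4 are about equally far along at the transition state.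

What about the bonds already present? The carbon-sulfur bond stands at a C4-S2 bond order of 1.44 at the transition state. Along the carbon chain the calculation has a C8-C7 bond order of 1.53, a C6-C1 bond order of 1.52 and a C7-C6 bond order of 1.32.

Where does that place the saddle point? The transition state is early, and the path has a single stage.

Which partner gives electrons on the way there? Partner A has given up 0.09 e of charge at the transition state, and partner B has taken up 0.09 e of charge at the transition state.

How high is the climb? The calculation gives a 15.8 kcal/mol barrier above the separated molecules, in electronic energy at ωB97M-V/def2-TZVP//B3LYP-D3(BJ)/def2-SVP in the gas phase.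

What does it cost to bend each partner into shape, and what comes back from their contact? The 16.0 kcal/mol of electronic energy to distort partner A, the 9.0 kcal/mol of electronic energy to distort partner B and the electronic interaction energy of -15.6 kcal/mol between them add up to the barrier of 9.4 kcal/mol in electronic energy above the separated molecules at B3LYP-D3(BJ)/def2-SVP in the gas phase.

Where does the step finish? The step closes with a -36.7 kcal/mol reaction energy between the separate, relaxed molecules of the two sides, in electronic energy at ωB97M-V/def2-TZVP//B3LYP-D3(BJ)/def2-SVP in the gas phase.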